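`Cl/[CH:6]=[CH:7]\[CH:8]=[CH2:2].N#C[C:4]#[CH:9]`

C2-C9 and C6-C4 are the two bonds to be made in `Cl/[CH:6]=[CH:7]\[CH:8]=[CH2:2].N#C[C:4]#[CH:9]>>N#C[C:4]1=[CH:9][CH2:2][CH:8]=[CH:7][C@@H:6]1Cl`, and no bond is broken outright. The step drawn here, read from left to right, is a Diels-Alder reaction with an alkyne as the dienophile. The diene is `Cl/[CH:6]=[CH:7]\[CH:8]=[CH2:2]`, a chain of four carbons. C2 is its methylene end. C8 and C7 are the two inner carbons, each with one hydrogen. C6 is the other end, and it bears one hydrogen and a chlorine. As drawn, the double bonds are C2-C8 and C7-C6, joined by the single bond C8-C7, and the chlorine and C8 stand on the same side of the double bond between C7 and C6. The alkyne is `N#C[C:4]#[CH:9]`. C9 is its terminal carbon and bears one hydrogen, C4 bears the cyano group, and C9-C4 is the triple bond. The two ends of the diene meet the two alkyne carbons: the methylene end C2 bonds to the hydrogen-bearing C9, and the chlorine-bearing C6 bonds to the cyano-bearing C4. In the diene, C2-C8 drops to a single bond, C7-C6 drops to a single bond, and C8-C7 rises to a double bond. In the alkyne, C9-C4 drops to a double bond. No atom leaves, so every atom of both molecules ends up in the product. The new ring in `N#C[C:4]1=[CH:9][CH2:2][CH:8]=[CH:7][C@@H:6]1Cl` holds six carbons. C6 now bears its chlorine and hydrogen as a stereocentre, C4 bears the cyano group, C9 bears its hydrogen, and C2 bears two hydrogens. Geometries from B3LYP-D3(BJ)/def2-SVP; on them electronic energies in the gas phase, barriers from the separated molecules. This step's barrier is 18.7 kcal/mol at B3LYP-D3(BJ)/def2-SVP and 21.6 kcal/mol at B3LYP-D3(BJ)/def2-TZVP: it moves by +2.9 kcal/mol. That move has a median of +2.5 kcal/mol in its class (78 steps computed alike) and runs from +1.6 kcal/mol to +3.1 kcal/mol in eight of ten: this step lies inside that span. For a next step of this class computed alike: add the class's median to the barrier at B3LYP-D3(BJ)/def2-SVP and allow for 0.9 kcal/mol: in eight of ten or more of these steps the sum lay that near the barrier at B3LYP-D3(BJ)/def2-TZVP. For this step the sum is 21.2 kcal/mol and the barrier at B3LYP-D3(BJ)/def2-TZVP 21.6 kcal/mol: 0.4 kcal/mol apart, within the allowance; taken as it is, the barrier at B3LYP-D3(BJ)/def2-SVP misses that at B3LYP-D3(BJ)/def2-TZVP by 2.9 kcal/mol; this step is itself among the 78 steps counted.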